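The forecaster thought first of the chain of labelled atoms in the two structures. They stand as `COC(=O)c1ccc(/[N:4]=[CH:6]/[C:7](C(=O)OC)=[N+:9]=[N-:8])cc1>>COC(=O)c1ccc(-[n:4]2[cH:6][c:7](C(=O)OC)[n:9][n:8]2)cc1`. As drawn, from left to right, this step is a ring closure of an alpha-diazoimine to a 1,2,3-triazole.

What do the structures themselves show? On the left, N4 is an imine nitrogen that carries the aryl ring with its para ester group, and it is double-bonded to C6. C6 is joined to C7, which carries a second ester group and the diazo unit of N9 and N8. On the right, N4 is bonded to N8 in a five-membered ring made of N4, C6, C7, N9 and N8. The one new bond is N4-N8, and no bond breaks.

What should drive the closure? The forecaster pictured the atoms from N4 through C6, C7 and N9 to N8 as a five-atom, six-electron chain. The closing ring should be aromatic, and the forecaster reasoned that the step should run strongly downhill.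

How high should the barrier be? The forecaster thought the para ester should pull electron density from N4 and weaken its attack on N8. The ester on C7 was thought to make the diazo unit less prone to react at N8, which is probably mistaken, as an ester there tends to make N8 more electrophilic. On the forecaster's view, both effects should push the barrier upward. The forecaster argued that the aromatic product and a preorganized s-cis chain should work the other way. The lowest reactant minimum was expected to be the s-trans conformer, and the forecaster reasoned that a conformational cost would be folded into the barrier. From this balance the forecaster inferred a single figure for the barrier.

What should the saddle point look like? A step this exothermic should have a transition state that resembles the reactant more than the product. The forecaster expected the forming N4-N8 bond to be still long there. The forecaster concluded that the transition state would be early.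

Now the energies, where barriers are counted from the reactant at its lowest located minimum; unless something else is named they are given in free energy (low modes after Grimme, 1 M), in the gas phase, at ωB97M-V/def2-TZVP//B3LYP-D3(BJ)/def2-SVP. Between the two ends of the step stands a reaction energy of -14.9 kcal/mol in free energy (low modes after Grimme, 1 M) between the separate, relaxed molecules of the two sides at ωB97M-V/def2-TZVP//B3LYP-D3(BJ)/def2-SVP in the gas phase. The saddle point on the path has a single imaginary frequency of 143i cm-1. The climb to it is a barrier in free energy (low modes after Grimme, 1 M) above the reactant at its lowest located minimum at ωB97M-V/def2-TZVP//B3LYP-D3(BJ)/def2-SVP in the gas phase that comes to 10.5 kcal/mol. The blind forecast of 17.0 kcal/mol for the barrier in free energy (low modes after Grimme, 1 M) above the reactant at its lowest located minimum at ωB97M-V/def2-TZVP//B3LYP-D3(BJ)/def2-SVP in the gas phase was 6.5 kcal/mol too high.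

What of the forming bond? The finished ring has N4-N8 at 1.37 Å at the product end of the path. Back on the path, the optimised structure shows N4-N8 at 2.24 Å at the transition state. The forecast of 2.10 Å for N4-N8 was 0.14 Å too short, which counts as a hit.

How far has the bonding of the chain moved at that point? Bond orders are Wiberg bond orders in the IAO basis and charges are IAO charges, at B3LYP-D3(BJ)/def2-SVP. The calculation gives an N4-N8 bond order of 0.32 at the transition state, and N4-N8 stands at 24% of its change in bond order. The other bonds of the chain come out with an N4-C6 bond order of 1.67, a C6-C7 bond order of 1.19 and an N9-N8 bond order of 2.26. The blind forecast that the transition state would be early holds: the saddle point is early.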